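`FC(F)[C:8]1=[CH:2][C@@H:6](c2ccccc2)[N:4]=[N:3][CH2:5]1`

Each reactant is a six-membered ring holding a nitrogen-nitrogen double bond and one carbon-carbon double bond. In the labelled ring, C6 carries a phenyl group, C5 is a methylene, and C8 carries the group that varies: difluoromethyl in `FC(F)[C:8]1=[CH:2][C@@H:6](c2ccccc2)[N:4]=[N:3][CH2:5]1`, methoxycarbonyloxy in `COC(=O)O[C:8]1=[CH:2][C@H:6](c2ccccc2)[N:4]=[N:3][CH2:5]1`. C8 is bonded to C5, an atom that loses its bond to nitrogen. C6-N4 and C5-N3 break, dinitrogen leaves, N3-N4 rises to a triple bond, C8-C5 rises to a double bond, C6-C2 rises to a double bond, and C2-C8 drops to a single bond.

What should the change on C8 do? From these structures one would expect the departing azo unit to pull electron density out of the carbon framework. The forecaster reasoned that positive or odd-electron character would build up at C5 and C8. A donor on C8 should stabilise that character and lower the barrier. The forecaster judged the methoxycarbonyloxy group to be such a donor through its oxygen lone pair. Its carbonyl was thought to temper that donation. The difluoromethyl group was thought to drain density from the ring carbons. The forecaster concluded that the methoxycarbonyloxy member would have the lower barrier.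

The level is ωB97M-V/def2-TZVP//B3LYP-D3(BJ)/def2-SVP in the gas phase and the energies are given in electronic energy, unless something else is named; a barrier is counted from the reactant at its lowest located minimum. On the direction of the effect, the blind forecast that the methoxycarbonyloxy member would have the lower barrier does not hold: the barrier in electronic energy above the reactant at its lowest located minimum at ωB97M-V/def2-TZVP//B3LYP-D3(BJ)/def2-SVP in the gas phase for the difluoromethyl member, 10.5 kcal/mol, is lower than that for the methoxycarbonyloxy member, 11.7 kcal/mol. As for its size, the blind forecast of 2.0 kcal/mol for the gap by which the methoxycarbonyloxy member would lie below the other, both barriers taken in electronic energy above the reactant at its lowest located minimum at ωB97M-V/def2-TZVP//B3LYP-D3(BJ)/def2-SVP in the gas phase, came out 3.2 kcal/mol too large.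

What does the change do to the barrier? Going from one member to the other, the barrier in electronic energy above the reactant at its lowest located minimum at ωB97M-V/def2-TZVP//B3LYP-D3(BJ)/def2-SVP in the gas phase of the difluoromethyl member lies 1.2 kcal/mol below that of the methoxycarbonyloxy member. Beside this stands a second pair of barriers: the barrier in electronic energy above the reactant at its lowest located minimum at B3LYP-D3(BJ)/def2-SVP in the gas phase for the methoxycarbonyloxy member, 8.6 kcal/mol, is higher than that for the difluoromethyl member, 6.1 kcal/mol.

What do the two transition states look like? The group on C8 stands next to C5, and the bond to ask about now is C5-N3. In the optimised structures, C5-N3 at the transition state of the difluoromethyl member, 1.66 Å, is shorter than that bond at the transition state of the methoxycarbonyloxy member, 1.71 Å. Across the ring, at the carbon bearing the phenyl group, the bond to ask about is C6-N4. There, C6-N4 at the transition state of the difluoromethyl member, 1.96 Å, is longer than that bond at the transition state of the methoxycarbonyloxy member, 1.89 Å. Within the methoxycarbonyloxy member, C5-N3 at the transition state of the methoxycarbonyloxy member, 1.71 Å, is shorter than C6-N4, 1.89 Å. Within the difluoromethyl member, C6-N4 at the transition state of the difluoromethyl member, 1.96 Å, is longer than C5-N3, 1.66 Å.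

How far have the two breaking bonds come, and how evenly? Bond orders are Wiberg bond orders in the IAO basis, at B3LYP-D3(BJ)/def2-SVP. For the progress of the pair, the mean share of their change in bond order that the two breaking bonds have made at the transition state of the methoxycarbonyloxy member, 34%, and that at the transition state of the difluoromethyl member, 34%, are about the same. For the evenness of their change, the synchronicity at the transition state of the difluoromethyl member, 0.69, is smaller than that at the transition state of the methoxycarbonyloxy member, 0.80. Seen along the path, the transition state is early in both members.

Where does the step end? It leaves dinitrogen and the open-chain diene, `C=C(/C=C/c1ccccc1)C(F)F` for the difluoromethyl member and `C=C(/C=C/c1ccccc1)OC(=O)OC` for the methoxycarbonyloxy member. For the step as a whole, the reaction energy in electronic energy between the separate, relaxed molecules of the two sides at ωB97M-V/def2-TZVP//B3LYP-D3(BJ)/def2-SVP in the gas phase for the methoxycarbonyloxy member, -38.9 kcal/mol, and that for the difluoromethyl member, -38.2 kcal/mol, are about the same.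

Does the C6-N4 distance at the transition state go along with the barrier here?

In this pair the lower barrier in electronic energy above the reactant at its lowest located minimum at ωB97M-V/def2-TZVP//B3LYP-D3(BJ)/def2-SVP in the gas phase goes with the longer C6-N4 distance at the transition state.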